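Which bonds have to be made and broken in `C/[N:2]=[C:9](\C1CC1)[N-:8][N+:7]#[C:3]c1ccc(Br)cc1>>C[n:2]1[c:9](C2CC2)[n:8][n:7][c:3]1-c1ccc(Br)cc1`? You make one, C3-N2, and you break none. The step drawn here, read from left to right, is a ring closure of an N-imidoyl nitrile imine to a 4H-1,2,4-triazole. Now read the left side, starting at N2. What does N2 carry? It has a methyl group and a double bond to C9. And C9? It bears a cyclopropyl group and is joined to N8, which carries the formal negative charge. From N8 a single bond runs to N7, and N7 carries the formal positive charge and a triple bond to C3. At the other end of the chain, C3 bears a phenyl ring with bromine para to the point of attachment. You now have an open chain of five atoms, N2, C9, N8, N7 and C3, and its two ends are the atoms that have to meet. What else changes in the drawing? C9-N2 drops to a single bond. N8-C9 rises to a double bond. C3-N7, drawn triple on the left, is drawn double on the right. What is new in the product? The C3-N2 bond closes a five-membered ring of three nitrogens and two carbons, and the formal charges are gone. N2 is now bonded to three carbons, and C3 now bears N2, N7 and the aryl ring. Barriers from the reactant at its lowest located minimum, in electronic energy, in the gas phase, on geometries optimised at B3LYP-D3(BJ)/def2-SVP. Between B3LYP-D3(BJ)/def2-SVP and B3LYP-D3(BJ)/def2-TZVP this step's barrier moves by +0.2 kcal/mol: from 4.4 kcal/mol to 4.6 kcal/mol. In its class the 65 steps computed alike have a median move of -0.2 kcal/mol; between -0.5 kcal/mol and +0.2 kcal/mol fall eight of ten moves: this step lies at the upper edge of that span. The class's median move is small, -0.2 kcal/mol, so it is the allowance that counts; take what B3LYP-D3(BJ)/def2-SVP gives for the barrier of a next step computed alike, add the class's median, and the result estimates the B3LYP-D3(BJ)/def2-TZVP barrier within an allowance of 0.4 kcal/mol: it held in eight of ten or more of these steps. This step's own barriers, 4.4 kcal/mol at B3LYP-D3(BJ)/def2-SVP and 4.6 kcal/mol at B3LYP-D3(BJ)/def2-TZVP, differ by 0.2 kcal/mol; the sum comes to 4.2 kcal/mol with the median, 0.4 kcal/mol away: within the allowance; here the barrier at B3LYP-D3(BJ)/def2-SVP taken as it is lies nearer than the sum. None of the 65 steps counted is this step.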